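The diene `[CH2:2]=[CH:7]/[CH:6]=[CH:3]/OC` carries a methoxy group on its terminal carbon C3, while its other terminus, C2, is an unsubstituted methylene end. In the alkene `[CH2:9]=[C:8](C)[N+](=O)[O-]`, C8 bears both a methyl group and a nitro group, and C9 is again a methylene end. As drawn, C2-C9 forms and C3-C8 forms, which gives the cyclohexene `CO[C@H]1C=CCC[C@@]1(C)[N+](=O)[O-]`. The reacting atoms make up a ring of six atoms at the transition state, and the path treated is the endo one.

From the structures alone, the forecaster reasoned that the methoxy group pushes electron density into the diene and that the nitro group drains it from the alkene. It reasoned that the given pairing sets the richest diene terminus against the poorest alkene terminus, so the barrier should lie below that of an unsubstituted pair. Against this, the forecaster thought that joining the methoxy-bearing carbon to a carbon that becomes quaternary would cost something. For the reaction energy, the forecaster argued that two pi bonds are traded for two sigma bonds, so the step should release much energy. It expected that gain to be tempered by the quaternary centre and by the nitro group's lost conjugation with its former double bond.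

A convention comes before any energy: what follows is electronic energy at ωB97M-V/def2-TZVP on geometries from B3LYP-D3(BJ)/def2-SVP in the gas phase wherever nothing else is named, with each barrier counted from the separated molecules. For this saddle point the calculation gives a barrier of 13.0 kcal/mol in electronic energy above the separated molecules at ωB97M-V/def2-TZVP//B3LYP-D3(BJ)/def2-SVP in the gas phase. On the height of the climb, the blind forecast of 14.0 kcal/mol for the barrier in electronic energy above the separated molecules at ωB97M-V/def2-TZVP//B3LYP-D3(BJ)/def2-SVP in the gas phase lies 1.0 kcal/mol over the calculated value and counts as a hit. The blind forecast of -33.0 kcal/mol for the reaction energy in electronic energy between the separate, relaxed molecules of the two sides at ωB97M-V/def2-TZVP//B3LYP-D3(BJ)/def2-SVP in the gas phase lies 11.0 kcal/mol over the calculated value.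

The same saddle point can also be referred to another starting point. The two partners form a complex on their approach, and from that zero the computed value is a barrier of 16.4 kcal/mol in electronic energy above the complex of the two partners at ωB97M-V/def2-TZVP//B3LYP-D3(BJ)/def2-SVP in the gas phase. At the level of the geometries themselves, counted from the complex of the two partners the barrier in electronic energy at B3LYP-D3(BJ)/def2-SVP in the gas phase is 6.5 kcal/mol higher than counted from the separated molecules. One caution: in a basis of this size each partner borrows the other's basis functions once the two are close, which lowers the complex and the transition state by a few kcal/mol against the separated molecules (basis-set superposition).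

The remaining variable is the level applied to fixed geometries: on the geometries optimised at B3LYP-D3(BJ)/def2-SVP, the saddle point's and those of the minima on both sides, the barrier in electronic energy above the separated molecules in the gas phase comes to 4.0 kcal/mol at B3LYP-D3(BJ)/def2-SVP, 8.8 kcal/mol at M06-2X/6-311+G(d,p), 6.9 kcal/mol at M06-2X/6-31G(d), 8.5 kcal/mol at ωB97X-D/def2-SVP and 13.0 kcal/mol at ωB97M-V/def2-TZVP. Each of the others can be referred to the geometry's own level. Set against B3LYP-D3(BJ)/def2-SVP, M06-2X/6-31G(d)//B3LYP-D3(BJ)/def2-SVP raises the barrier, counted from the separated molecules, by 3.0 kcal/mol, both in electronic energy in the gas phase. Set against B3LYP-D3(BJ)/def2-SVP, M06-2X/6-311+G(d,p)//B3LYP-D3(BJ)/def2-SVP raises the barrier, counted from the separated molecules, by 4.8 kcal/mol, both in electronic energy in the gas phase. Finally, set against B3LYP-D3(BJ)/def2-SVP, ωB97X-D/def2-SVP//B3LYP-D3(BJ)/def2-SVP raises the barrier, counted from the separated molecules, by 4.5 kcal/mol, both in electronic energy in the gas phase.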